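How high is the barrier of this step, given that one saddle point can be quoted as several numbers?

Start with the drawing: `C1COC([c:10]2[c:12]([O:7][CH2:11][CH:8]=[CH2:2])[cH:3][cH:13][cH:9][cH:4]2)O1>>C1COC([C@:10]2([CH2:2][CH:8]=[CH2:11])[C:12](=[O:7])[CH:3]=[CH:13][CH:9]=[CH:4]2)O1`. On the left of the arrow, a benzene ring carries two neighbouring substituents. C12 bears O7, and O7 carries the allyl chain C11, C8, C2. C10, next door, bears the acetal carbon. That acetal ring has five members, two of them oxygen. On the right of the arrow, C10 holds the allyl chain through C2 and keeps the acetal, so it has four carbon neighbours. C12 now carries O7 as a carbonyl oxygen. In this step C10-C2 forms and O7-C11 breaks. C12-O7 rises to a double bond, as does C11-C8, and C8-C2 drops to a single bond.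

As drawn, from left to right, this step is a Claisen-type [3,3]-sigmatropic rearrangement of an allyl vinyl or allyl aryl ether, sulfide or amine.

From the structures one would expect the acetal on C10 to make the new bond harder to build. The forecaster reasoned that the ring must partly surrender its aromatic stabilisation at the saddle point. It concluded that the barrier should sit somewhat above that of an unsubstituted aryl ether. For the overall energy, the forecaster reasoned that the lost aromatic sextet should nearly cancel the favourable bond exchange. It expected the new quaternary carbon to destabilise the product slightly. The forecaster concluded that the step should be only modestly downhill.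

The calculation finds a chair at the saddle point. Energies are given in electronic energy at ωB97M-V/def2-TZVP//B3LYP-D3(BJ)/def2-SVP in the gas phase and a barrier is counted from the reactant at its lowest located minimum, unless something else is named. The saddle point stands at a barrier of 37.0 kcal/mol above the reactant at its lowest located minimum, in electronic energy at ωB97M-V/def2-TZVP//B3LYP-D3(BJ)/def2-SVP in the gas phase. The blind forecast of 33.0 kcal/mol for the barrier in electronic energy above the reactant at its lowest located minimum at ωB97M-V/def2-TZVP//B3LYP-D3(BJ)/def2-SVP in the gas phase turned out 4.0 kcal/mol too low.

That is the bare electronic figure, so let us walk through the other kinds of energy. The zero-point correction brings a barrier of 35.7 kcal/mol above the reactant at its lowest located minimum, in electronic energy with zero-point energy at ωB97M-V/def2-TZVP//B3LYP-D3(BJ)/def2-SVP in the gas phase. Going on to enthalpy, we have a barrier of 35.2 kcal/mol above the reactant at its lowest located minimum, in enthalpy at ωB97M-V/def2-TZVP//B3LYP-D3(BJ)/def2-SVP in the gas phase. Free energy then brings a barrier of 37.5 kcal/mol above the reactant at its lowest located minimum, in free energy (harmonic, 1 atm) at ωB97M-V/def2-TZVP//B3LYP-D3(BJ)/def2-SVP in the gas phase.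

The treatment of low modes after Grimme places each vibration's entropy between that of a harmonic oscillator and that of a free rotor, the softer the vibration the closer to the rotor, while zero-point energy and enthalpy stay harmonic. With that treatment we reach a barrier of 36.5 kcal/mol above the reactant at its lowest located minimum, in free energy (low modes after Grimme, 1 atm) at ωB97M-V/def2-TZVP//B3LYP-D3(BJ)/def2-SVP in the gas phase. Switching the standard state, we read a barrier of 36.5 kcal/mol above the reactant at its lowest located minimum, in free energy (low modes after Grimme, 1 M) at ωB97M-V/def2-TZVP//B3LYP-D3(BJ)/def2-SVP in the gas phase. The harmonic counterpart stands at a barrier of 37.5 kcal/mol above the reactant at its lowest located minimum, in free energy (harmonic, 1 M) at ωB97M-V/def2-TZVP//B3LYP-D3(BJ)/def2-SVP in the gas phase.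

One question remains: where does the count begin? The path has a minimum of its own at the reactant end, and from there the climb comes out as a barrier of 37.0 kcal/mol above the minimum at the reactant end of the path, in electronic energy at ωB97M-V/def2-TZVP//B3LYP-D3(BJ)/def2-SVP in the gas phase.

Now to where the step leads. The path ends with a reaction energy of 8.5 kcal/mol between the minima at the two ends of the path, in electronic energy at ωB97M-V/def2-TZVP//B3LYP-D3(BJ)/def2-SVP in the gas phase. The geometry level has a reaction energy of 10.4 kcal/mol between the minima at the two ends of the path, in electronic energy at B3LYP-D3(BJ)/def2-SVP in the gas phase. Next comes a reaction energy of 6.4 kcal/mol between the reactant and the product, each at its lowest located minimum, in electronic energy at ωB97M-V/def2-TZVP//B3LYP-D3(BJ)/def2-SVP in the gas phase. The blind forecast of -4.0 kcal/mol for the reaction energy in electronic energy between the reactant and the product, each at its lowest located minimum at ωB97M-V/def2-TZVP//B3LYP-D3(BJ)/def2-SVP in the gas phase turned out 10.4 kcal/mol too low.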